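Let us put the step on the board: `CC[C:3]1=[CH:6][CH:1]=[CH:5][C:8](C)(C)[S:2]1>>CC[C:3](/[CH:6]=[CH:1]\[CH:5]=[C:8](C)C)=[S:2]`. S2-C8 is the one bond that has to break, and no new bond forms. Around the ring the drawing then changes: S2-C3 rises to a double bond, C8-C5 rises to a double bond and C1-C6 rises to a double bond, while C5-C1 drops to a single bond and C6-C3 drops to a single bond. The drawn ring has six atoms, S2, C3, C6, C1, C5 and C8, with an ethyl group on C3 and two methyl groups on C8.

The step drawn here, read from left to right, is a six-electron ring opening of a 2H-thiopyran, in which the bond from sulfur to the saturated ring carbon breaks, to an open-chain thiocarbonyl compound with a cis middle double bond.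

So we have two questions for the calculation. How high is the barrier to opening this ring, and what reaction energy belongs to the step? Then a third: how far do those numbers differ from level to level?

Let us fix our terms: the level is B3LYP-D3(BJ)/def2-SVP in the gas phase, the energies are given in electronic energy and a barrier is counted from the reactant at its lowest located minimum, unless something else is named. The saddle point and the minima on both sides are optimised at B3LYP-D3(BJ)/def2-SVP, and every other level here is a single point on those geometries.

We begin with the geometry's own level, where the calculation arrives at a barrier that comes to 24.1 kcal/mol in electronic energy above the reactant at its lowest located minimum at B3LYP-D3(BJ)/def2-SVP in the gas phase. Beside that barrier we write a 12.9 kcal/mol reaction energy in electronic energy between the reactant and the product, each at its lowest located minimum at B3LYP-D3(BJ)/def2-SVP in the gas phase.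

Now we keep the functional and change the basis set. Here the board reads a barrier that comes to 23.4 kcal/mol in electronic energy above the reactant at its lowest located minimum at B3LYP-D3(BJ)/6-31G(d)//B3LYP-D3(BJ)/def2-SVP in the gas phase, and next to it goes an 11.5 kcal/mol reaction energy in electronic energy between the reactant and the product, each at its lowest located minimum at B3LYP-D3(BJ)/6-31G(d)//B3LYP-D3(BJ)/def2-SVP in the gas phase. In electronic energy in the gas phase, the change from B3LYP-D3(BJ)/def2-SVP to B3LYP-D3(BJ)/6-31G(d)//B3LYP-D3(BJ)/def2-SVP moves the barrier, counted from the reactant at its lowest located minimum, by 0.7 kcal/mol: the two values count as about the same.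

We hold on to that basis set for the next level. On those geometries we now have a barrier that comes to 23.0 kcal/mol in electronic energy above the reactant at its lowest located minimum at B3LYP/6-31G(d)//B3LYP-D3(BJ)/def2-SVP in the gas phase, along with a 7.5 kcal/mol reaction energy in electronic energy between the reactant and the product, each at its lowest located minimum at B3LYP/6-31G(d)//B3LYP-D3(BJ)/def2-SVP in the gas phase. In electronic energy in the gas phase, the change from B3LYP-D3(BJ)/def2-SVP to B3LYP/6-31G(d)//B3LYP-D3(BJ)/def2-SVP lowers the barrier, counted from the reactant at its lowest located minimum, by 1.1 kcal/mol.

Let us try another functional on that basis set. Up on the board go a barrier that comes to 30.0 kcal/mol in electronic energy above the reactant at its lowest located minimum at M06-2X/6-31G(d)//B3LYP-D3(BJ)/def2-SVP in the gas phase and, on a line of its own, a 17.2 kcal/mol reaction energy in electronic energy between the reactant and the product, each at its lowest located minimum at M06-2X/6-31G(d)//B3LYP-D3(BJ)/def2-SVP in the gas phase. In electronic energy in the gas phase, the change from B3LYP-D3(BJ)/def2-SVP to M06-2X/6-31G(d)//B3LYP-D3(BJ)/def2-SVP raises the barrier, counted from the reactant at its lowest located minimum, by 5.9 kcal/mol.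

The last functional comes with two basis sets, taken one after the other. For the first pairing we note a barrier that comes to 30.0 kcal/mol in electronic energy above the reactant at its lowest located minimum at ωB97X-D/def2-SVP//B3LYP-D3(BJ)/def2-SVP in the gas phase, and then a 16.9 kcal/mol reaction energy in electronic energy between the reactant and the product, each at its lowest located minimum at ωB97X-D/def2-SVP//B3LYP-D3(BJ)/def2-SVP in the gas phase. In electronic energy in the gas phase, the change from B3LYP-D3(BJ)/def2-SVP to ωB97X-D/def2-SVP//B3LYP-D3(BJ)/def2-SVP raises the barrier, counted from the reactant at its lowest located minimum, by 5.9 kcal/mol.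

That leaves the second pairing. On the same geometries we write a barrier that comes to 29.3 kcal/mol in electronic energy above the reactant at its lowest located minimum at ωB97X-D/6-311+G(d,p)//B3LYP-D3(BJ)/def2-SVP in the gas phase, and the step carries a 15.8 kcal/mol reaction energy in electronic energy between the reactant and the product, each at its lowest located minimum at ωB97X-D/6-311+G(d,p)//B3LYP-D3(BJ)/def2-SVP in the gas phase. In electronic energy in the gas phase, the change from B3LYP-D3(BJ)/def2-SVP to ωB97X-D/6-311+G(d,p)//B3LYP-D3(BJ)/def2-SVP raises the barrier, counted from the reactant at its lowest located minimum, by 5.2 kcal/mol.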